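`[H]/N=[C:5](/C)[N:3](N=[NH2+])[C-:4]=C`

Two bonds are at stake in this step: C4-C5 forms and C5-N3 breaks. The starting structure is `[H]/N=[C:5](/C)[N:3](N=[NH2+])[C-:4]=C`. In it N3 carries three groups: the imidoyl carbon C5 with its methyl group and its imine nitrogen, the vinyl carbon C4 with a formal negative charge, and a chain of two further nitrogens that ends in a formal positive charge. C4 and C5 are both attached to N3 and stand next to each other across that one atom. In the product, `[H]/N=[C:5](/C)[C:4](=C)/[N:3]=N/N`, the imidoyl group has left N3 and is attached to C4. The formal charges are gone from the drawing, N3 is doubly bonded to its neighbouring nitrogen, and the chain ends in an amino group. For a synthetic chemist this is a shift of a carbon group from nitrogen to the adjacent carbon.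

The saddle point and the minima on both sides of it were optimised at B3LYP-D3(BJ)/def2-SVP in the gas phase. The remaining levels are single points on those geometries. How high is the barrier for moving C5 from N3 to C4? How far does the answer depend on the level at which the energy is evaluated? And what does the step give back once the product is reached?

A word on conventions: energies are given in electronic energy at B3LYP-D3(BJ)/def2-SVP in the gas phase, unless something else is named, and a barrier is counted from the minimum at the reactant end of the path. With the geometry's own level and the three single-point levels side by side, the barrier in electronic energy above the minimum at the reactant end of the path in the gas phase, always with the saddle point and the minima on both sides as optimised at B3LYP-D3(BJ)/def2-SVP, comes to 17.9 kcal/mol at B3LYP-D3(BJ)/def2-SVP, 17.2 kcal/mol at B3LYP/def2-SVP, 16.5 kcal/mol at M06-2X/def2-TZVP and 17.5 kcal/mol at ωB97M-V/def2-TZVP.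

Now the energy of the reaction itself. The geometry's own level yields a reaction energy in electronic energy between the minima at the two ends of the path at B3LYP-D3(BJ)/def2-SVP in the gas phase that comes to -59.8 kcal/mol. Leaving the dispersion term out, one obtains a reaction energy in electronic energy between the minima at the two ends of the path at B3LYP/def2-SVP//B3LYP-D3(BJ)/def2-SVP in the gas phase that comes to -60.3 kcal/mol. Next comes a reaction energy in electronic energy between the minima at the two ends of the path at M06-2X/def2-TZVP//B3LYP-D3(BJ)/def2-SVP in the gas phase that comes to -62.4 kcal/mol. The fourth value is a reaction energy in electronic energy between the minima at the two ends of the path at ωB97M-V/def2-TZVP//B3LYP-D3(BJ)/def2-SVP in the gas phase that comes to -63.6 kcal/mol.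

That leaves the shifts of the barrier against the geometry's own level, taken in the same order. In electronic energy in the gas phase, the change from B3LYP-D3(BJ)/def2-SVP to B3LYP/def2-SVP//B3LYP-D3(BJ)/def2-SVP moves the barrier, counted from the minimum at the reactant end of the path, by 0.7 kcal/mol, which counts as about the same. In electronic energy in the gas phase, the change from B3LYP-D3(BJ)/def2-SVP to M06-2X/def2-TZVP//B3LYP-D3(BJ)/def2-SVP lowers the barrier, counted from the minimum at the reactant end of the path, by 1.4 kcal/mol. In electronic energy in the gas phase, the change from B3LYP-D3(BJ)/def2-SVP to ωB97M-V/def2-TZVP//B3LYP-D3(BJ)/def2-SVP moves the barrier, counted from the minimum at the reactant end of the path, by 0.5 kcal/mol, which counts as about the same.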